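`C[c:8]1nc[cH:9][n:3][n:1]1.COc1cccc([C:2]#[CH:4])c1`

Question: how high is the barrier of this step, and what becomes of that number from one kind of energy to the next?

The bonds C8-C4 and C9-C2 have to form and the bonds C8-N1 and N3-C9 have to break in `C[c:8]1nc[cH:9][n:3][n:1]1.COc1cccc([C:2]#[CH:4])c1>>COc1cccc(-[c:2]2[cH:9]cn[c:8](C)[cH:4]2)c1.[N:3]#[N:1]`. The reactant `C[c:8]1nc[cH:9][n:3][n:1]1` is a six-membered ring with three nitrogen atoms and a methyl group, and the other reactant `[CH:4]#[C:2]c1cccc(OC)c1` is a terminal alkyne on a benzene ring that bears a methoxy group. The methyl group stands on C8, and C9 carries a hydrogen. On the alkyne, C2 bears the aryl ring and C4 a hydrogen. N1 and N3 are neighbours in the ring and leave it as dinitrogen. Do these changes belong to one kinetic step, and does anything stop on the way down from the saddle point? How high does that saddle point stand?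

The step drawn here, read from left to right, is a Diels-Alder reaction of a triazine or pyridazine with an alkyne in which dinitrogen leaves in the same kinetic step. From the saddle point the path followed at this level leads down to the aromatic ring and dinitrogen and passes the bicyclic adduct's geometry without stopping at a minimum.

Height needs a stated convention before any figure. For this answer, unless something else is named, barriers are counted from the separated molecules and given in electronic energy, in the gas phase, at ωB97M-V/def2-TZVP//B3LYP-D3(BJ)/def2-SVP. The calculation arrives at a barrier of 23.1 kcal/mol at ωB97M-V/def2-TZVP//B3LYP-D3(BJ)/def2-SVP in the gas phase, in electronic energy, above the separated molecules.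

What does zero-point energy make of this number? The saddle point then stands at a barrier of 23.8 kcal/mol at ωB97M-V/def2-TZVP//B3LYP-D3(BJ)/def2-SVP in the gas phase, in electronic energy with zero-point energy, above the separated molecules. Going from electronic energy to electronic energy with zero-point energy at B3LYP-D3(BJ)/def2-SVP in the gas phase moves the barrier, counted from the separated molecules, by 0.7 kcal/mol: the two values count as about the same.

Enthalpy is the next kind of energy to place. Here the calculation shows a barrier of 23.3 kcal/mol at ωB97M-V/def2-TZVP//B3LYP-D3(BJ)/def2-SVP in the gas phase, in enthalpy, above the separated molecules. Going from electronic energy to enthalpy at B3LYP-D3(BJ)/def2-SVP in the gas phase moves the barrier, counted from the separated molecules, by 0.2 kcal/mol: the two values count as about the same.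

Free energy is the next question, and its harmonic form comes before the others. That form gives a barrier of 37.2 kcal/mol at ωB97M-V/def2-TZVP//B3LYP-D3(BJ)/def2-SVP in the gas phase, in free energy (harmonic, 1 atm), above the separated molecules. Going from electronic energy to free energy (harmonic, 1 atm) at B3LYP-D3(BJ)/def2-SVP in the gas phase raises the barrier, counted from the separated molecules, by 14.1 kcal/mol.

How does the treatment of low modes bear on it? With the low modes after Grimme, the saddle point stands at a barrier of 38.2 kcal/mol at ωB97M-V/def2-TZVP//B3LYP-D3(BJ)/def2-SVP in the gas phase, in free energy (low modes after Grimme, 1 atm), above the separated molecules. Going from electronic energy to free energy (low modes after Grimme, 1 atm) at B3LYP-D3(BJ)/def2-SVP in the gas phase raises the barrier, counted from the separated molecules, by 15.1 kcal/mol.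

The standard state of a free energy for dissolved species is the fixed reference concentration at which each species is taken to be present. Which figures belong to this concentration standard? The harmonic free energy comes to a barrier of 35.3 kcal/mol at ωB97M-V/def2-TZVP//B3LYP-D3(BJ)/def2-SVP in the gas phase, in free energy (harmonic, 1 M), above the separated molecules. Going from electronic energy to free energy (harmonic, 1 M) at B3LYP-D3(BJ)/def2-SVP in the gas phase raises the barrier, counted from the separated molecules, by 12.2 kcal/mol. With the low modes after Grimme, the free energy comes to a barrier of 36.3 kcal/mol at ωB97M-V/def2-TZVP//B3LYP-D3(BJ)/def2-SVP in the gas phase, in free energy (low modes after Grimme, 1 M), above the separated molecules. Going from electronic energy to free energy (low modes after Grimme, 1 M) at B3LYP-D3(BJ)/def2-SVP in the gas phase raises the barrier, counted from the separated molecules, by 13.2 kcal/mol.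

Where does the step lead? The step has a reaction energy of -93.7 kcal/mol at ωB97M-V/def2-TZVP//B3LYP-D3(BJ)/def2-SVP in the gas phase, in electronic energy, between the minima at the two ends of the path. The calculation also returns a reaction energy of -89.1 kcal/mol at B3LYP-D3(BJ)/def2-SVP in the gas phase, in electronic energy, between the minima at the two ends of the path.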